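Look at what flanks the reacting atoms in this reaction: `Fc1cccc([N+:3]([CH-:1][CH:5]=[CH2:8])=[CH2:9])c1>>Fc1cccc([N:3]2[CH:1]=[CH:5][CH2:8][CH2:9]2)c1`. The step drawn here, read from left to right, is a 1,5-electrocyclisation of a C-vinyl azomethine ylide. What sits where on the left-hand side? N3 carries an aryl ring, a phenyl ring with fluorine meta to the nitrogen, and it bears the formal plus charge. N3 has a double bond to C9, a methylene end with two hydrogens and no other group. Its third neighbour is C1, which has one hydrogen and bears the formal minus charge. C1 is joined by a single bond to C5, which also has one hydrogen. C5 has a double bond to C8, the second methylene end, and that is the vinyl group on C1. And the right-hand side? You now have a molecule with no formal charges, built on a five-membered ring of one nitrogen and four carbons, with the aryl ring on that nitrogen. Which bond is new? C9-C8, and it closes the ring. Which bonds are gone? None: no atom leaves its partner. N3-C9 drops to a single bond, C5-C8 drops to a single bond, and C1-C5 rises to a double bond. Electronic energies in the gas phase are used throughout; a reaction energy is the difference between the reactant and the product, each at its lowest located minimum; only the level of the energy changes: the geometries are those of B3LYP-D3(BJ)/def2-SVP. The reaction energy of this step is -44.0 kcal/mol at B3LYP-D3(BJ)/def2-SVP, -40.9 kcal/mol at B3LYP-D3(BJ)/def2-TZVP; the shift is +3.1 kcal/mol. For this class (124 counted steps), the median shift is +2.9 kcal/mol, with eight of ten between +2.3 kcal/mol and +3.9 kcal/mol; this step, one of those counted, lies inside that span. With a further step of this class in hand, the reaction energy at B3LYP-D3(BJ)/def2-TZVP is estimated as the one at B3LYP-D3(BJ)/def2-SVP plus 2.9 kcal/mol, give or take 1.0 kcal/mol, that span's farthest reach from its median; it is the shift's spread that the margin measures: how near either level comes to the true value is another matter. On this step: -44.0 kcal/mol plus 2.9 kcal/mol gives -41.1 kcal/mol; the value computed at B3LYP-D3(BJ)/def2-TZVP is -40.9 kcal/mol; 0.2 kcal/mol apart, inside the margin.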